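Look at what sits on the reacting atoms in the drawing: `[CH:2]#[N+:5][NH-:7].CC(C)N1C(=O)[CH:3]=[CH:6]C1=O>>CC(C)N1C(=O)[C@@H:3]2[CH:2]=[N:5][NH:7][C@@H:6]2C1=O`. As drawn, from left to right, this step is a 1,3-dipolar cycloaddition of a nitrile imine to an alkene. On the left, the first molecule, `[CH:2]#[N+:5][NH-:7]`, is a chain of three atoms. C2 carries one hydrogen and is triple-bonded to N5, N5 bears the formal positive charge, and N7 carries one hydrogen and the formal negative charge. The second molecule, `CC(C)N1C(=O)[CH:3]=[CH:6]C1=O`, is a five-membered ring in which a nitrogen stands between two carbonyl groups and bears an isopropyl group. Its C3 and C6 are joined by a double bond, each carries one hydrogen, and each sits right next to a carbonyl carbon. On the right stands one molecule, `CC(C)N1C(=O)[C@H:6]2[NH:7][N:5]=[CH:2][C@H:3]2C1=O`, with two five-membered rings sharing C3 and C6. C2-C3 and N7-C6 are the new bonds, and they close the ring made up of C2, C3, C6, N7 and N5. C2-N5 drops to a double bond. C3-C6 drops to a single bond. The product carries no formal charges, and its N7 bears a hydrogen between C6 and N5. C3 and C6 are drawn as stereocentres.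

Each reaction energy is taken between the separate, relaxed molecules of the two sides; the two levels differ in how the energy is computed, not in the structures: the geometries are those of B3LYP-D3(BJ)/def2-SVP; electronic energies in the gas phase are used throughout. At B3LYP-D3(BJ)/def2-SVP this step's reaction energy is -65.8 kcal/mol; at B3LYP-D3(BJ)/def2-TZVP it is -59.7 kcal/mol; the shift is +6.1 kcal/mol. In this class, with 323 steps counted, the shift has its median at +6.8 kcal/mol; +5.8 kcal/mol to +9.1 kcal/mol holds eight of ten; among those counted, this step lies inside that span. Given a further step of the class, add 6.8 kcal/mol to the value at B3LYP-D3(BJ)/def2-SVP, and the result estimates that step's reaction energy at B3LYP-D3(BJ)/def2-TZVP, with a margin of 2.3 kcal/mol (how far that span reaches from its median); such a margin covers the move from one level to the other and says nothing of the error left at the second. On this step: -65.8 kcal/mol plus 6.8 kcal/mol gives -59.0 kcal/mol, against -59.7 kcal/mol at B3LYP-D3(BJ)/def2-TZVP; the two values lie 0.7 kcal/mol apart, inside the margin. On the same geometries the more reliable ωB97M-V/def2-TZVP gives this step a reaction energy of -70.9 kcal/mol.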